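What sits on the reacting atoms? In `C[c:6]1[cH:3][cH:7][c:8](C)o1` the ring carbons C6 and C8 flank the ring oxygen, and each bears a methyl group; C3 and C7 carry one hydrogen each. In `[CH2:1]=[CH:4]C(N)=O` C1 is a methylene end and C4 bears the amide group.

Which bonds must change? C6-C1 forms and C8-C4 forms, giving `C[C@:6]12[CH:3]=[CH:7][C@:8](C)(O1)[C@@H:4](C(N)=O)[CH2:1]2`, in which the oxygen bridges C6 and C8. C6-C3, C7-C8 and C1-C4 each drop to a single bond, while C3-C7 rises to a double bond. At the transition state the reacting atoms form a ring of six atoms; the approach is endo, and the amide carbonyl group is s-cis to the C1-C4 double bond.

How high would one put the barrier from the structures alone? The forecaster reasoned that the furan would have to give up its ring stabilisation before the new bonds pay back. It thought that the methyl groups would help electronically and would get in the way at the termini.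

What of the reaction energy? The forecaster argued that two new single bonds would be bought with two double bonds and the ring stabilisation. It expected a bicyclic product that would keep the release small.

Energies need a convention: the level is ωB97M-V/def2-TZVP//B3LYP-D3(BJ)/def2-SVP in the gas phase and the energies are given in electronic energy, unless something else is named; a barrier is counted from the separated molecules.

For the climb to the saddle point, the calculation gives a barrier of 16.5 kcal/mol in electronic energy above the separated molecules at ωB97M-V/def2-TZVP//B3LYP-D3(BJ)/def2-SVP in the gas phase. The blind forecast of 21.0 kcal/mol for the barrier in electronic energy above the separated molecules at ωB97M-V/def2-TZVP//B3LYP-D3(BJ)/def2-SVP in the gas phase was 4.5 kcal/mol too high.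

Across the whole step the computed result is a reaction energy of -15.1 kcal/mol in electronic energy between the separate, relaxed molecules of the two sides at ωB97M-V/def2-TZVP//B3LYP-D3(BJ)/def2-SVP in the gas phase. On this quantity, the blind forecast of -16.0 kcal/mol for the reaction energy in electronic energy between the separate, relaxed molecules of the two sides at ωB97M-V/def2-TZVP//B3LYP-D3(BJ)/def2-SVP in the gas phase was 0.9 kcal/mol too low, which counts as a hit.

What do other levels make of the same geometries? With the saddle point and the minima on both sides kept as optimised at B3LYP-D3(BJ)/def2-SVP, the barrier in electronic energy above the separated molecules in the gas phase comes to 12.9 kcal/mol at B3LYP-D3(BJ)/def2-SVP, 16.8 kcal/mol at M06-2X/def2-TZVP, 18.8 kcal/mol at ωB97X-D/def2-TZVP and 16.5 kcal/mol at ωB97M-V/def2-TZVP.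

Two shifts against the geometry's own level remain to be named. In electronic energy in the gas phase, the change from B3LYP-D3(BJ)/def2-SVP to M06-2X/def2-TZVP//B3LYP-D3(BJ)/def2-SVP raises the barrier, counted from the separated molecules, by 3.9 kcal/mol. In electronic energy in the gas phase, the change from B3LYP-D3(BJ)/def2-SVP to ωB97X-D/def2-TZVP//B3LYP-D3(BJ)/def2-SVP raises the barrier, counted from the separated molecules, by 5.9 kcal/mol.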